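As drawn, the azide `C[N:9]=[N+:4]=[N-:6]` carries a methyl group on N9, which is joined to the central N4, and N4 to the terminal N6. The alkyne `[CH:7]#[C:5]B(OC)OC` bears a dimethoxyboryl group on C5 and a hydrogen on C7. Two bonds form, N9-C5 and N6-C7, and the product `COB(OC)c1cnnn1C` is a five-membered ring in which the methyl-bearing nitrogen stands next to the boron-bearing carbon.

From the structures one would expect a plain alkyl azide to be a sluggish partner for an alkyne. The forecaster reasoned that the empty orbital on boron should make the alkyne a somewhat readier partner, and it reasoned that the two methoxy groups on boron would take back a part of this help. The forecaster thought that placing the boryl group beside the methyl group on N9 should cost a little against the other orientation. For the reaction energy, the forecaster argued that trading the triple bond and the azide's pi system for a triazole ring with two new sigma bonds should release a great deal of energy.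

The convention comes before any energy: the level is ωB97M-V/def2-TZVP//B3LYP-D3(BJ)/def2-SVP in the gas phase and the energies are given in electronic energy, unless something else is named; a barrier is counted from the complex of the two partners. For this saddle point the calculation gives a barrier of 23.1 kcal/mol in electronic energy above the complex of the two partners at ωB97M-V/def2-TZVP//B3LYP-D3(BJ)/def2-SVP in the gas phase. On the height of the climb, the blind forecast of 23.0 kcal/mol for the barrier in electronic energy above the complex of the two partners at ωB97M-V/def2-TZVP//B3LYP-D3(BJ)/def2-SVP in the gas phase came out 0.1 kcal/mol too low, which counts as a hit. The blind forecast of -55.0 kcal/mol for the reaction energy in electronic energy between the minima at the two ends of the path at ωB97M-V/def2-TZVP//B3LYP-D3(BJ)/def2-SVP in the gas phase came out 12.6 kcal/mol too high.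

The same saddle point can be quoted in other kinds of energy. With the vibrational ground state included, going from electronic energy to electronic energy with zero-point energy at B3LYP-D3(BJ)/def2-SVP in the gas phase moves the barrier, counted from the complex of the two partners, by 0.0 kcal/mol, which counts as about the same. The enthalpy of activation is the difference in enthalpy between the saddle point and the starting minimum, that is, the electronic energy with zero-point and thermal terms added. In that kind the result is a barrier of 22.1 kcal/mol in enthalpy above the complex of the two partners at ωB97M-V/def2-TZVP//B3LYP-D3(BJ)/def2-SVP in the gas phase. The harmonic treatment yields a barrier of 24.8 kcal/mol in free energy (harmonic, 1 atm) above the complex of the two partners at ωB97M-V/def2-TZVP//B3LYP-D3(BJ)/def2-SVP in the gas phase. With the low modes treated after Grimme, one obtains a barrier of 24.3 kcal/mol in free energy (low modes after Grimme, 1 atm) above the complex of the two partners at ωB97M-V/def2-TZVP//B3LYP-D3(BJ)/def2-SVP in the gas phase. At the other standard state the value reads a barrier of 24.3 kcal/mol in free energy (low modes after Grimme, 1 M) above the complex of the two partners at ωB97M-V/def2-TZVP//B3LYP-D3(BJ)/def2-SVP in the gas phase.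

Next comes the level of theory on fixed geometries: keeping the structures of the saddle point and of the minima on both sides as B3LYP-D3(BJ)/def2-SVP gave them, the barrier in electronic energy above the complex of the two partners in the gas phase is 18.3 kcal/mol at B3LYP-D3(BJ)/def2-SVP, 20.4 kcal/mol at B3LYP-D3(BJ)/def2-TZVP, 24.0 kcal/mol at M06-2X/6-311+G(d,p), 18.8 kcal/mol at PBE0-D3(BJ)/def2-TZVP and 23.1 kcal/mol at ωB97M-V/def2-TZVP. Against the geometry's own level, set against B3LYP-D3(BJ)/def2-SVP, B3LYP-D3(BJ)/def2-TZVP//B3LYP-D3(BJ)/def2-SVP raises the barrier, counted from the complex of the two partners, by 2.1 kcal/mol, both in electronic energy in the gas phase. For the second functional, set against B3LYP-D3(BJ)/def2-SVP, M06-2X/6-311+G(d,p)//B3LYP-D3(BJ)/def2-SVP raises the barrier, counted from the complex of the two partners, by 5.7 kcal/mol, both in electronic energy in the gas phase. For the third, set against B3LYP-D3(BJ)/def2-SVP, PBE0-D3(BJ)/def2-TZVP//B3LYP-D3(BJ)/def2-SVP moves the barrier, counted from the complex of the two partners, by 0.5 kcal/mol, which counts as about the same, both in electronic energy in the gas phase.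

The media come at the end. For acetonitrile, going from the gas phase to the SMD (solvation model based on density) continuum model of acetonitrile at B3LYP-D3(BJ)/def2-SVP, in electronic energy, moves the barrier, counted from the complex of the two partners, by 0.3 kcal/mol, which counts as about the same. For toluene, going from the gas phase to the SMD (solvation model based on density) continuum model of toluene at B3LYP-D3(BJ)/def2-SVP, in electronic energy, moves the barrier, counted from the complex of the two partners, by 0.3 kcal/mol, which counts as about the same.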